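`CC(=O)N(C)c1ccc(-[c:1]2[n:8][s:6][c:4](=O)[o:7]2)s1`

The ring at the centre of this case has five atoms, C1, N8, S6, C4 and O7 in that order around it. C1 carries a thiophene ring, and that thiophene bears, on its other carbon next to sulfur, an amide nitrogen with a methyl and an acetyl group. N8 links C1 to S6. C4 links S6 to O7 and holds a carbonyl oxygen outside the ring. The step is drawn as `CC(=O)N(C)c1ccc(-[c:1]2[n:8][s:6][c:4](=O)[o:7]2)s1>>CC(=O)N(C)c1ccc([C:1]#[N+:8][S-:6])s1.O=[C:4]=[O:7]`. The step drawn here, read from left to right, is a loss of carbon dioxide from a 1,3,4-oxathiazol-2-one to a nitrile sulfide. Two bonds break, C1-O7 and S6-C4, and no new bond is drawn between atoms that were apart. C4 and O7 end up in carbon dioxide with the carbonyl oxygen, while C1, N8 and S6 stay on the thiophene as a chain with a terminal sulfur.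

From these structures the forecaster reasoned that both ring bonds would go in a single event, with no intermediate on the way. It reasoned that S6-C4 should change first, since a bond from sulfur to a carbonyl carbon should be the weaker of the two. C1-O7 was thought to be the shorter and stronger bond, and it should trail. The forecaster judged that the product side would lie roughly level with the reactant or slightly above it, and that the transition state should therefore be late. The forecaster reasoned that breaking two ring bonds to reach a reactive dipole should be costly.

In what follows, energies are given in electronic energy at B3LYP-D3(BJ)/def2-SVP in the gas phase, unless something else is named, and a barrier is counted from the minimum at the reactant end of the path. Bond orders are Wiberg bond orders in the IAO basis.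

Where does the transition state lie? The transition state lies at 47% of the stretch of the path in which the bonds change. For C1-O7 and S6-C4, the bonds to read there, at 47% of the stretch of the path in which the bonds change the electronic energy at B3LYP-D3(BJ)/def2-SVP in the gas phase is 32.2 kcal/mol above the minimum at the reactant end of the path, with C1-O7 at 2.06 Å (bond order 0.26), S6-C4 at 2.15 Å (0.56). At the transition state, C1-O7 is further along than S6-C4. The climb to this saddle point comes out as a barrier of 39.8 kcal/mol in electronic energy above the minimum at the reactant end of the path at ωB97M-V/def2-TZVP//B3LYP-D3(BJ)/def2-SVP in the gas phase. On the path itself the calculation finds a barrier of 32.2 kcal/mol in electronic energy above the minimum at the reactant end of the path at B3LYP-D3(BJ)/def2-SVP in the gas phase. The blind forecast of 33.0 kcal/mol for the barrier in electronic energy above the minimum at the reactant end of the path at B3LYP-D3(BJ)/def2-SVP in the gas phase was 0.8 kcal/mol too high, which counts as a hit. The blind forecast that the transition state would be late holds: judged by how far the bond changes have come, the transition state is late.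

Which of C1-O7 and S6-C4 changes first along the path? The forecast that S6-C4 would change before C1-O7 along the path does not hold: along the path C1-O7 changes before S6-C4. In the calculation, C1-O7 reaches half of its change at 30% of the stretch of the path in which the bonds change, and S6-C4 reaches half of its change at 50% of that stretch. Turning to the shape of the path, the blind forecast that the path would run in one stage holds: along the path the bonds change in one stage.

Then C1-O7 and S6-C4 are read once more: at 97% of the stretch of the path in which the bonds change the electronic energy at B3LYP-D3(BJ)/def2-SVP in the gas phase is 18.4 kcal/mol above the minimum at the reactant end of the path, with C1-O7 at 2.50 Å (bond order 0.02), S6-C4 at 2.68 Å (0.12). At 97% of that stretch the path is not yet at its end: the energy there lies 11.0 kcal/mol above the minimum at the product end of the path. The calculation gives a reaction energy in electronic energy between the minima at the two ends of the path at B3LYP-D3(BJ)/def2-SVP in the gas phase that comes to 7.4 kcal/mol. B3LYP-D3(BJ)/def2-SVP puts this step's reaction energy too low: on the same geometries ωB97M-V/def2-TZVP gives +17.0 kcal/mol.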